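Begin with the groups that sit on the reacting atoms of `C[N-:4][N+:5]#[C:1]C(F)(F)F.C[C:3]([N+](=O)[O-])=[CH2:6]>>C[N:4]1[N:5]=[C:1](C(F)(F)F)[C@:3](C)([N+](=O)[O-])[CH2:6]1`. As drawn, from left to right, this step is a 1,3-dipolar cycloaddition of a nitrile imine to an alkene.

What do you see on the nitrile imine `C[N-:4][N+:5]#[C:1]C(F)(F)F`? Its three reacting atoms form a chain: N4, N5, C1. N4 carries a methyl group and the formal negative charge. N5 carries the formal positive charge and has no substituent of its own. C1 is joined to N5 by a triple bond and carries a trifluoromethyl group.

And the alkene `C[C:3]([N+](=O)[O-])=[CH2:6]`? Its two reacting atoms are C3 and C6, joined by the double bond. C3 carries a methyl group and a nitro group. C6 is a methylene end with two hydrogens and no other substituent.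

Which atoms meet? Read the labels across the arrow: C1 bonds to C3, and N4 bonds to C6. Two bonds form, C1-C3 and N4-C6. C3-C6 drops to a single bond. The triple bond C1-N5 is drawn as a double bond on the right-hand side. In the calculation, the transition state has the reacting atoms in a ring of five.

What is new in the product `C[N:4]1[N:5]=[C:1](C(F)(F)F)[C@:3](C)([N+](=O)[O-])[CH2:6]1`? A five-membered ring closes through N4, N5, C1, C3 and C6. The formal charges on N4 and N5 are gone. C3 now bears four different substituents, and the structure is drawn with one configuration at that carbon.

On geometries from B3LYP-D3(BJ)/def2-SVP throughout: electronic energies in the gas phase, with barriers from the complex of the two partners. From the separated molecules this step's barrier at B3LYP-D3(BJ)/def2-SVP reads 1.1 kcal/mol; they first bind to a complex 9.4 kcal/mol below them, and from that complex the barriers here are counted. One caution: in a basis of this size each partner borrows the other's basis functions once the two are close, which lowers the complex and the transition state by a few kcal/mol against the separated molecules (basis-set superposition). At B3LYP-D3(BJ)/def2-SVP this step's barrier is 10.5 kcal/mol, at B3LYP-D3(BJ)/def2-TZVP 11.3 kcal/mol: a move by +0.8 kcal/mol. Eight of ten of the 285 steps of its class computed alike show a move between +0.1 kcal/mol and +1.5 kcal/mol, with a median of +0.7 kcal/mol: this step lies inside that span. What to allow for on a next step of this class computed alike: 0.8 kcal/mol around the barrier at B3LYP-D3(BJ)/def2-SVP with the class's median added, as in eight of ten or more of these steps. For this step the sum is 11.2 kcal/mol and the barrier at B3LYP-D3(BJ)/def2-TZVP 11.3 kcal/mol: 0.1 kcal/mol apart, within the allowance; with nothing added the two barriers lie 0.8 kcal/mol apart; this step is itself among the 285 steps counted.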